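`COC(=O)C[N+:3](=[CH2:9])[O-:8].COC(=O)[CH:4]=[CH2:2]`

How do these two molecules join into one ring, and how high is the climb on the way there?

Let us start with the ring of five atoms in which the bonds change: C9, N3 and O8 come from one molecule, C2 and C4 from the other. The reaction as drawn is `COC(=O)C[N+:3](=[CH2:9])[O-:8].COC(=O)[CH:4]=[CH2:2]>>COC(=O)C[N:3]1[CH2:9][CH2:2][C@@H:4](C(=O)OC)[O:8]1`.

The step drawn here, read from left to right, is a 1,3-dipolar cycloaddition of a nitrone to an alkene.

Now read the two reactants slowly, atom by atom. In `COC(=O)C[N+:3](=[CH2:9])[O-:8]`, N3 carries a formal positive charge and O8 a formal negative charge, C9 is a methylene carbon joined to N3 by a double bond, and the third substituent on N3 is a methylene group bearing an ester group. In `COC(=O)[CH:4]=[CH2:2]`, C2 and C4 share the double bond; C2 is the methylene end and C4 bears the ester group.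

Next, the ring as the drawing closes it. Two bonds form, C9-C2 and O8-C4. In the same step C9-N3 drops to a single bond and C2-C4 drops to a single bond. The result is `COC(=O)C[N:3]1[CH2:9][CH2:2][C@@H:4](C(=O)OC)[O:8]1`, a ring in which N3 and O8 stay bonded to each other, N3 keeps its side chain with the ester group, and C4, now a stereocentre, carries the second ester group beside O8. Both formal charges are gone. The transition state on this path is exo, with the carbonyl group of the ester on C4 s-cis to the reacting C2-C4 double bond.

To follow the atoms along the path, two conventions are needed. For the energies, what follows is electronic energy at B3LYP-D3(BJ)/def2-SVP in the gas phase, with each barrier counted from the complex of the two partners, wherever nothing else is named. For the bonds, the charges are IAO charges and the bond orders are of Wiberg's kind, in the IAO basis.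

We walk from the reactant end. Look at the two pairs of atoms that the ring must join, C9 with C2 and O8 with C4. Once 1% of the stretch of the path in which the bonds change lies behind, the electronic energy at B3LYP-D3(BJ)/def2-SVP in the gas phase has come to 2.4 kcal/mol above the complex of the two partners; C9-C2 measures 2.72 Å (bond order 0.07), O8-C4 measures 2.60 Å (0.06).

Where on this stretch does the transition state stand? 44% of the stretch of the path in which the bonds change lies before the transition state.

How high is that saddle point? The climb comes out as an 8.7 kcal/mol barrier above the complex of the two partners, in electronic energy at B3LYP-D3(BJ)/def2-SVP in the gas phase, and beside it stands a 12.0 kcal/mol barrier above the complex of the two partners, in electronic energy at ωB97M-V/def2-TZVP//B3LYP-D3(BJ)/def2-SVP in the gas phase.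

How far have the two forming bonds come at that saddle point? At the transition state the two forming bonds stand, on average, at 36% of their change in bond order; under 40% counts as early and over 60% as late, so it is early; the per cent of the stretch measures something else, the place on the way. Along the path the bonds change in one stage.

Now we go on beyond the saddle point. Return to C9-C2 and O8-C4. Once 75% of the stretch of the path in which the bonds change lies behind, the electronic energy at B3LYP-D3(BJ)/def2-SVP in the gas phase has come to 3.2 kcal/mol below the complex of the two partners; C9-C2 measures 1.62 Å (bond order 0.89), O8-C4 measures 1.99 Å (0.58).

At 75% of that stretch the path is not yet at its end: the energy there lies 19.1 kcal/mol above the minimum at the product end of the path. The calculation gives a reaction energy that comes to -22.3 kcal/mol between the minima at the two ends of the path, in electronic energy at B3LYP-D3(BJ)/def2-SVP in the gas phase.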